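Which bonds have to be made and broken in `O=[C:8]1[O:11][C@H:6]2[CH:10]=[CH:2][C@:4]1(F)[C:9](C1CC1)=[CH:1]2>>O=[C:8]=[O:11].F[c:4]1[cH:2][cH:10][cH:6][cH:1][c:9]1C1CC1`?

Two bonds have to break, C4-C8 and C6-O11, and the bonds to be made are the second bond of O11-C8 and the ring bonds of a benzene. As drawn, from left to right, this step is a retro-Diels-Alder loss of carbon dioxide from the bicyclic adduct of a 2-pyrone and an alkyne. The reactant is a bicycle with bridgeheads C4 and C6, and every ring in its bicyclic core is six-membered as drawn. Three bridges of two atoms join them: C8 and O11, a lactone with C8 on C4 and O11 on C6; C2 and C10, a double bond with C2 on C4 and C10 on C6; and C9 and C1, a double bond with C9 on C4 and C1 on C6. C4 carries fluorine, C6 carries hydrogen, C9 carries a cyclopropyl group, and C8 bears the carbonyl oxygen. Cut from both bridgeheads, the lactone bridge departs as carbon dioxide, in which O11-C8 rises to a double bond. The other two bridges and the bridgeheads make up the new ring: C4-C2, C4-C9, C10-C6 and C6-C1 gain double-bond character, and C2-C10 and C9-C1 become bonds of the benzene. In this ring, fluorine on C4 and the cyclopropyl group on C9 stand on neighbouring carbons.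

The two barriers are taken from the reactant at its lowest located minimum; one level serves throughout, B3LYP-D3(BJ)/def2-SVP in the gas phase, for geometries and harmonic frequencies too; in this class one molecule passes through the saddle point. The zero-point energy is the vibrational energy left at absolute zero; the saddle point's share less the starting point's is added to the electronic barrier. For this step the calculation gives 13.0 kcal/mol in electronic energy and 11.3 kcal/mol with zero-point energy: its correction is -1.7 kcal/mol. Over 356 counted steps of the class: a median correction of -1.7 kcal/mol, -1.9 kcal/mol to -1.5 kcal/mol for four in five; this step's correction lies inside that range. With only the electronic barrier of a further step in hand: take off 1.7 kcal/mol, keep 0.2 kcal/mol as margin; at least four of five counted steps lay inside. 13.0 kcal/mol less 1.7 kcal/mol leaves 11.3 kcal/mol; computed: 11.3 kcal/mol; the gap, 0.0 kcal/mol, lies inside the margin.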